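Which orientation of `C#[N+][NH-]` on the double bond of `C=C(C)CCC` has the lower barrier, and how do the two transition states compare?

The answer starts from the groups on the reacting atoms. In the alkene, `CCC[C:1](C)=[CH2:2]`, C1 carries a methyl group and a propyl chain, while C2 is a methylene end with no substituent. In the three-atom partner, `[CH:5]#[N+:7][NH-:8]`, C5 carries one hydrogen and is triple-bonded to N7. N7 bears a positive formal charge, and the terminal N8 bears one hydrogen and a negative formal charge.

Each end of the three-atom partner can meet either end of the alkene, and this gives two paths. On the path named substituted carbon at carbon, `[CH:5]#[N+:7][NH-:8].CCC[C:1](C)=[CH2:2]>>CCC[C@:1]1(C)[CH:5]=[N:7][NH:8][CH2:2]1`, the new bonds are C5-C1 and N8-C2. On the path named substituted carbon at nitrogen, `[CH:5]#[N+:7][NH-:8].CCC[C:1](C)=[CH2:2]>>CCC[C@:1]1(C)[NH:8][N:7]=[CH:5][CH2:2]1`, the new bonds are C5-C2 and N8-C1. Either way the product is a five-membered ring with N7 and N8 as neighbours, and C1-C2 drops to a single bond while C5-N7 drops from a triple to a double bond. The two rings differ in the neighbour of the substituted carbon: C5 in the first, N8 in the second.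

The forecaster reasoned that the frontier-orbital lobes would pair C5 with C2 and N8 with C1. It reasoned that a C5-C1 bond would force the approach over the methyl group and the propyl chain. The forecaster argued that the N8-C1 bond would take the substituted carbon at small cost. The forecaster judged that both arguments would point the same way. The forecaster expected that the substituted carbon at nitrogen path would have the lower barrier. The forecaster expected that the gap between the two barriers would be clear.

The setting, unless another is named: electronic energy, ωB97M-V/def2-TZVP//B3LYP-D3(BJ)/def2-SVP, the gas phase, with a barrier measured from the separated molecules. Turning to the order of the two barriers, the blind forecast that the substituted carbon at nitrogen path would have the lower barrier holds: the barrier in electronic energy above the separated molecules at ωB97M-V/def2-TZVP//B3LYP-D3(BJ)/def2-SVP in the gas phase on the substituted carbon at nitrogen path, 9.2 kcal/mol, is lower than that on the substituted carbon at carbon path, 11.4 kcal/mol. The blind forecast of 3.0 kcal/mol for the gap by which the substituted carbon at nitrogen path would lie below the other, both barriers taken in electronic energy above the separated molecules at ωB97M-V/def2-TZVP//B3LYP-D3(BJ)/def2-SVP in the gas phase, came out 0.8 kcal/mol too large, which counts as a hit.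

Now each path in turn. On the substituted carbon at carbon path, the reacting atoms form a ring of five atoms at the transition state, and the saddle point shows 2.29 Å for C5-C1 and 2.41 Å for N8-C2 at the transition state of the substituted carbon at carbon path. On the substituted carbon at nitrogen path the reacting atoms again form a ring of five atoms at the transition state, and the optimised structure has 2.28 Å for C5-C2 and 2.50 Å for N8-C1 at the transition state of the substituted carbon at nitrogen path.

Between the two saddle points, the barrier in electronic energy above the separated molecules at ωB97M-V/def2-TZVP//B3LYP-D3(BJ)/def2-SVP in the gas phase of the substituted carbon at carbon path lies 2.2 kcal/mol above that of the substituted carbon at nitrogen path. The substituted carbon at nitrogen path is favoured over the substituted carbon at carbon path, of the paths computed.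

How far has each path come at its saddle point? Bond orders are Wiberg bond orders in the IAO basis, at B3LYP-D3(BJ)/def2-SVP. The transition state is early in both paths. In terms of the forming bonds, the mean share of their change in bond order that the two forming bonds have made at the transition state of the substituted carbon at nitrogen path, 23%, and that at the transition state of the substituted carbon at carbon path, 25%, are about the same. How evenly do the two forming bonds advance on each path? The synchronicity at the transition state of the substituted carbon at carbon path, 0.94, is larger than that at the transition state of the substituted carbon at nitrogen path, 0.83.

On the product side of the two paths, the reaction energy in electronic energy between the separate, relaxed molecules of the two sides at ωB97M-V/def2-TZVP//B3LYP-D3(BJ)/def2-SVP in the gas phase on the substituted carbon at nitrogen path, -68.3 kcal/mol, is lower than that on the substituted carbon at carbon path, -65.7 kcal/mol. A final comparison concerns the geometry's own level, where the barrier in electronic energy above the separated molecules at B3LYP-D3(BJ)/def2-SVP in the gas phase on the substituted carbon at nitrogen path, 5.7 kcal/mol, is lower than that on the substituted carbon at carbon path, 8.2 kcal/mol.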